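`C[SiH:3](C)[CH2:1][C:4](C1CCCC1)=[O:2]`

The Si3-O2 bond forms in the reaction `C[SiH:3](C)[CH2:1][C:4](C1CCCC1)=[O:2]>>C[SiH:3](C)[O:2][C:4](C1CCCC1)=[CH2:1]`. The Si3-C1 bond breaks in the same step. The step drawn here, read from left to right, is a 1,3-shift of a silyl group from carbon to oxygen. The reactant `C[SiH:3](C)[CH2:1][C:4](=[O:2])C1CCCC1` is a neutral ketone. Its carbonyl carbon C4 carries the oxygen atom O2 by a double bond and has two further carbon neighbours: the methylene carbon C1 and one carbon of a cyclopentyl ring. The cyclopentyl ring has five carbon atoms and single bonds throughout, and it is the same ring on both sides of the reaction. C1 bears two hydrogen atoms and stands between C4 and the silicon atom Si3. Si3 has four substituents: C1, two methyl groups and one hydrogen atom. O2 is bonded to C4 alone. The atoms C1, C4 and O2 make up a chain of three, and Si3 is bonded to its C1 end in the reactant and to its O2 end in the product. The two methyl groups and the hydrogen atom remain on Si3 throughout. Within the chain, the C1-C4 bond rises to a double bond, and the C4-O2 bond drops to a single bond. One molecule stands on each side of the reaction, and no bond of the ring is among those that change. The product `[CH2:1]=[C:4]([O:2][SiH:3](C)C)C1CCCC1` has a new Si3-O2 bond and a new C1-C4 double bond: C1 is now a terminal methylene carbon, O2 bridges Si3 and C4, and C4 bears C1, O2 and the ring.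

B3LYP-D3(BJ)/def2-SVP, gas phase, for energies, geometries and harmonic frequencies alike; in this class one molecule passes through the saddle point, and both barriers count from the reactant at its lowest located minimum. Vibrations keep half a quantum each even at absolute zero: the zero-point energy; its change on the way to the saddle point goes into the barrier. The barrier goes from 33.7 kcal/mol in electronic energy to 33.0 kcal/mol with zero-point energy: by -0.7 kcal/mol. Four in five of 135 counted reactions of the class show a correction from -1.2 kcal/mol to -0.8 kcal/mol, median -1.0 kcal/mol. A margin of 0.2 kcal/mol around the electronic barrier less 1.0 kcal/mol took in at least four in five of these reactions: keep it for a further reaction. Here: 33.7 kcal/mol less 1.0 kcal/mol leaves 32.7 kcal/mol, against 33.0 kcal/mol computed: 0.3 kcal/mol apart, outside the margin.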